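I look at the drawing. `N#Cc1ccc([N:6]=[N+:4]=[N-:3])cc1.C/[CH:5]=[CH:8]/[N+](=O)[O-]>>C[C@@H:5]1[N:6](c2ccc(C#N)cc2)[N:4]=[N:3][C@H:8]1[N+](=O)[O-]` The azide nitrogen N6 carries a benzene ring, and that ring has a cyano group para to N6. N3 is the terminal nitrogen of the azide and carries no substituent. N4 stands between N3 and N6. On the alkene, C5 carries a methyl group and a hydrogen. C8 carries a nitro group and a hydrogen. The double bond joins C5 and C8, and the drawing has it trans.

Now I match the ends. In the product, N6 is bonded to C5 and N3 is bonded to C8. Two bonds form: N6-C5 and N3-C8. C5-C8 drops to a single bond, and so does N4-N6. The product holds a five-membered ring of three nitrogens and two carbons. The aryl group stands on one ring nitrogen, and the methyl and nitro groups stand on the two ring carbons. The step drawn here, read from left to right, is a 1,3-dipolar cycloaddition of an azide to an alkene.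

I have the structures, so I turn to the energies. How high is the barrier? What is the reaction energy? How far does each number differ from level to level? The saddle point and the minima on both sides were optimised at B3LYP-D3(BJ)/def2-SVP. That is the geometry's own level. Every other level I take up is a single point on those geometries. Energies are given in electronic energy at B3LYP-D3(BJ)/def2-SVP in the gas phase and a barrier is counted from the separated molecules, unless something else is named.

I start with the reference. The calculation gives a barrier of 12.9 kcal/mol in electronic energy above the separated molecules at B3LYP-D3(BJ)/def2-SVP in the gas phase. The step comes with a reaction energy of -24.6 kcal/mol in electronic energy between the separate, relaxed molecules of the two sides at B3LYP-D3(BJ)/def2-SVP in the gas phase. I fix those two numbers. Each shift is counted against the barrier I have just written down.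

I keep the basis set and change the level. What does B3LYP/def2-SVP give? This single point brings a barrier of 21.0 kcal/mol in electronic energy above the separated molecules at B3LYP/def2-SVP//B3LYP-D3(BJ)/def2-SVP in the gas phase. It also brings a reaction energy of -16.7 kcal/mol in electronic energy between the separate, relaxed molecules of the two sides at B3LYP/def2-SVP//B3LYP-D3(BJ)/def2-SVP in the gas phase. Going from B3LYP-D3(BJ)/def2-SVP to B3LYP/def2-SVP//B3LYP-D3(BJ)/def2-SVP, in electronic energy in the gas phase, raises the barrier, counted from the separated molecules, by 8.1 kcal/mol.

Next I change the functional and the basis set. What does M06-2X/6-311+G(d,p) give? Here I get a barrier of 17.6 kcal/mol in electronic energy above the separated molecules at M06-2X/6-311+G(d,p)//B3LYP-D3(BJ)/def2-SVP in the gas phase. Beside it stands a reaction energy of -27.8 kcal/mol in electronic energy between the separate, relaxed molecules of the two sides at M06-2X/6-311+G(d,p)//B3LYP-D3(BJ)/def2-SVP in the gas phase. Going from B3LYP-D3(BJ)/def2-SVP to M06-2X/6-311+G(d,p)//B3LYP-D3(BJ)/def2-SVP, in electronic energy in the gas phase, raises the barrier, counted from the separated molecules, by 4.7 kcal/mol.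

I keep that basis set and change the functional. What does ωB97X-D/6-311+G(d,p) give? I write down a barrier of 17.7 kcal/mol in electronic energy above the separated molecules at ωB97X-D/6-311+G(d,p)//B3LYP-D3(BJ)/def2-SVP in the gas phase. I note a reaction energy of -28.2 kcal/mol in electronic energy between the separate, relaxed molecules of the two sides at ωB97X-D/6-311+G(d,p)//B3LYP-D3(BJ)/def2-SVP in the gas phase as well. Going from B3LYP-D3(BJ)/def2-SVP to ωB97X-D/6-311+G(d,p)//B3LYP-D3(BJ)/def2-SVP, in electronic energy in the gas phase, raises the barrier, counted from the separated molecules, by 4.8 kcal/mol.

One level remains, and it brings a third basis set. What does ωB97M-V/def2-TZVP give? This single point brings a barrier of 18.7 kcal/mol in electronic energy above the separated molecules at ωB97M-V/def2-TZVP//B3LYP-D3(BJ)/def2-SVP in the gas phase. With it comes a reaction energy of -27.5 kcal/mol in electronic energy between the separate, relaxed molecules of the two sides at ωB97M-V/def2-TZVP//B3LYP-D3(BJ)/def2-SVP in the gas phase. Going from B3LYP-D3(BJ)/def2-SVP to ωB97M-V/def2-TZVP//B3LYP-D3(BJ)/def2-SVP, in electronic energy in the gas phase, raises the barrier, counted from the separated molecules, by 5.8 kcal/mol.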